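In `C[C:6](=[CH2:9])[N-:1][N+:2]#[C:8]CC#N>>C[C:6]1=[N:1][N:2]=[C:8](CC#N)[CH2:9]1`, a methyl group sits on C6 and a cyanomethyl group on C8, and C9 is a methylene end with two hydrogens. The cyano group is separated from C8 by one methylene carbon. The reactant is an open chain: C9 is double-bonded to C6, C6 is single-bonded to N1, N1 is single-bonded to N2, and N2 is triple-bonded to C8. N1 bears a formal negative charge and N2 a formal positive charge. The two ends of this chain meet as the new bond C8-C9 forms. In the same step, C6-C9 drops to a single bond, N1-C6 rises to a double bond, and C8-N2 drops to a double bond. The product carries no formal charges and contains a new five-membered ring. This reaction's class has a card (the numbers of one class's reactions, counted together), which rests on 32 reactions of our own computing; each is, as drawn, a 1,5-electrocyclisation of an N-vinyl nitrile imine; all of them start from a nitrile imine with a prop-1-en-2-yl group on the end nitrogen and a carbon group on the nitrile carbon or an N-vinyl nitrile imine with a group on the nitrile carbon and none on the vinyl group. At ωB97M-V/def2-TZVP//B3LYP-D3(BJ)/def2-SVP in the gas phase, all energies are electronic; a barrier counts from the minimum at the reactant end of the path. Eight of ten barriers of the card lie between 13.0 kcal/mol and 14.7 kcal/mol; the median is 13.7 kcal/mol. The card's test on itself: each member is left out in turn and given the median of the others; the mean absolute error is 0.6 kcal/mol, and 97% of the estimates lie within two kcal/mol. Without this reaction in the count the card's median, its estimate, is 13.8 kcal/mol. Computed, this reaction's barrier comes to 13.2 kcal/mol. Among the card's barriers this one lies inside the span that holds eight of ten. The estimate is 0.6 kcal/mol too high; this miss is about as large as the card's mean error, 0.6 kcal/mol. At the saddle point, for C8-C9 eight of ten of the card's reactions have 2.40 Å to 2.42 Å, the card estimates 2.41 Å, and the calculation gives 2.42 Å.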